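Acetic acid and propane react as `C[C:7](=O)[OH:9].C[CH2:5]C>>C[C:7](=O)[CH:5](C)C.[OH2:9]` to give a ketone and water. How high is the barrier, and which of C5-H5 and C5-C7 has come further at the transition state? The answer is wanted in the following convention. The RGD1 data set gives the saddle point and the energies: electronic energies at B3LYP-D3/TZVP in the gas phase, each side as the set optimised it, each molecule on its own. Ours, on the set's geometries, are the bond orders (Wiberg, IAO basis) and the IAO charges, at B3LYP-D3(BJ)/def2-SVP. The set assigned the saddle point to this reaction with a trained classifier, and it reports no path followed from it at a DFT level.

The drawn structures fix the bookkeeping. In the reactants, C7 is the carbonyl carbon of the acid and carries the hydroxyl oxygen O9; C5 is the middle carbon of propane and carries H5. In the products, C5 is bonded to C7, and the former H5 is bonded to O9 of the water molecule. Thus C5-C7 forms and H5-O9 forms, while C5-H5 breaks and C7-O9 breaks. What shape does the transition state take? The four reacting atoms C5, H5, O9 and C7 form a ring of four atoms, each bonded to its two neighbours by one changing bond.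

How long are these four bonds at the saddle point? The optimised structure has lengths of 2.07 Å for C5-C7 and 1.27 Å for H5-O9 and 1.38 Å for C5-H5 and 1.87 Å for C7-O9 at the transition state. How far has each bond at C5 come? For the breaking bond, C5-H5 has made 63% of its change in bond order, and for the forming one, C5-C7 has made 38% of its change in bond order. The comparison asked for is then direct: C5-H5 is further along than C5-C7 at the transition state. Where does the transition state stand overall? By the bond orders, on average the four forming and breaking bonds stand at 51% of their change in bond order at the transition state, and this is a central transition state.

How high is the climb? The calculation finds a barrier of 69.8 kcal/mol above the separate reactants. The two sides differ by a 6.4 kcal/mol reaction energy. The way back has a reverse barrier of 63.4 kcal/mol above the separate products.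

In short: a barrier of 69.8 kcal/mol above the separate reactants at B3LYP-D3/TZVP; C5-H5 further along than C5-C7 at the transition state. A second calculation, at the more reliable ωB97M-V/def2-TZVP//B3LYP-D3(BJ)/def2-SVP and with each molecule at its lowest located minimum, gives this step a forward barrier of 78.6 kcal/mol. That calculation also gives this step a reaction energy of +12.3 kcal/mol.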